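`C/[N+:5]([O-:3])=[CH:7]/C1CC1.C[C:8]#[CH:4]`

Take the two bonds that have to be made, C7-C4 and O3-C8, and find their atoms in the reaction as drawn: `C/[N+:5]([O-:3])=[CH:7]/C1CC1.C[C:8]#[CH:4]>>C[N:5]1[O:3][C:8](C)=[CH:4][C@H:7]1C1CC1`. The step drawn here, read from left to right, is a 1,3-dipolar cycloaddition of a nitrone to an alkyne.

What is the left-hand molecule? It is the nitrone `C/[N+:5]([O-:3])=[CH:7]/C1CC1`: N5 carries a formal positive charge, a methyl group, O3 with its formal negative charge, and a double bond to C7. C7 bears one hydrogen and a cyclopropyl group. And its partner? That is propyne, `C[C:8]#[CH:4]`: C8 carries the methyl group, and C4 is the terminal alkyne carbon with its hydrogen. Which end meets which? As drawn, C7 bonds to the hydrogen-bearing C4, and O3 bonds to the methyl-bearing C8. What becomes of the multiple bonds? C7-N5 drops to a single bond, and C4-C8, a triple bond in propyne, drops to a double bond. You now have `C[N:5]1[O:3][C:8](C)=[CH:4][C@H:7]1C1CC1`, a five-membered ring of N5, O3, C8, C4 and C7 with no formal charges. C7 is a stereocentre in this product, with its configuration as drawn, and it holds hydrogen, the cyclopropyl group, N5 and C4.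

Each barrier stands above the separated molecules; every structure stays as optimised in the gas phase; a solvent model changes the energy alone; all barriers rest on electronic energies from B3LYP-D3(BJ)/def2-SVP. For this step the calculation gives a barrier of 9.5 kcal/mol in the gas phase and of 12.0 kcal/mol in a conductor-like polarizable continuum model of toluene: a change of +2.5 kcal/mol. Looking at all 474 counted steps of this class, a median shift of +2.1 kcal/mol is found, and a span of +1.3 kcal/mol to +2.7 kcal/mol for eight of ten; this step, itself counted, lies within that span. If a further step of this class is in question, add 2.1 kcal/mol to the value in the gas phase, and the result estimates that step's barrier in the conductor-like model of toluene; that estimate has a margin of 0.8 kcal/mol (so far does the span reach from its median); the margin is as wide as the shift scatters in the class and says nothing of a model's accuracy. Carried out on this step, the rule gives 9.5 kcal/mol plus 2.1 kcal/mol, that is 11.6 kcal/mol; the barrier computed in the conductor-like model of toluene is 12.0 kcal/mol; the gap, 0.4 kcal/mol, lies inside the margin; the barrier in the gas phase, left as it is, lies 2.5 kcal/mol from the value computed in the conductor-like model of toluene.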